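Reading this the way I read any scheme at the bench, I begin with what hangs on the reacting atoms of `O=[C:3]1[CH:9]=[C:5](c2ccncc2)[C@@H:2]1Cl`. C2 carries the chlorine and one hydrogen, and it is drawn as a stereocentre. C5, next to it in the ring, carries the pyridine ring, joined through the carbon opposite the pyridine nitrogen. C3, the other ring neighbour of C2, carries the ketone oxygen. C9 stands between C3 and C5 and carries one hydrogen. So the ring has four atoms, running C3, C9, C5, C2 and back to C3, with its one carbon-carbon double bond drawn between C9 and C5.

The reaction is a single drawn step, and nothing enters or leaves: the product is an isomer of the starting material. C3-C2 breaks, and that opens the ring. C3-C9 rises to a double bond. C5-C2 rises to a double bond. C9-C5 drops to a single bond.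

The product is the open chain `O=[C:3]=[CH:9]/[C:5](c1ccncc1)=[CH:2]/Cl`. The oxygen stays on C3, which now sits at one end of the chain with double bonds to both oxygen and C9. C9 keeps its hydrogen and links C3 to C5. The pyridine ring stays on C5, where it is now a branch on the chain. The chlorine and the hydrogen stay on C2, which now sits at the other end of the chain. C2 is no longer a stereocentre, and the new double bond at C2 is drawn with a defined geometry. No bond of the pyridine ring changes.

A card of this reaction's class is counted over 45 reactions that we have computed ourselves, each with a path that joins its two ends; each is, as drawn, an electrocyclic ring opening of a cyclobutenone to a vinylketene; all of them are computed here along the path that forms the new stereogenic double bond in the (Z) form, start from a cyclobutenone with a group at position 4, and have an aryl or hetaryl group as their varied group. The level is ωB97M-V/def2-TZVP//B3LYP-D3(BJ)/def2-SVP in the gas phase, the energies are electronic, and a barrier counts from the minimum at the reactant end of the path. From 21.7 kcal/mol to 32.7 kcal/mol run the middle eight tenths of the card's barriers; the median of all is 26.0 kcal/mol. As an estimate for a member left out, the median of the others has a mean absolute error of 3.2 kcal/mol; for 42% of the members it lies within two kcal/mol. Made without this reaction, the estimate is 25.9 kcal/mol. Its calculated barrier is 26.0 kcal/mol. Among the card's barriers this one lies inside the span that holds eight of ten. The estimate is 0.1 kcal/mol too low; this miss is smaller than the card's mean error, 3.2 kcal/mol. At the saddle point, C3-C2 measures 2.09 Å to 2.17 Å in eight of ten of the card's reactions, 2.13 Å by the card's estimate and 2.10 Å in the calculation. The saddle point is central, judged by how far the bond changes have come.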